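`c1c(c2ccccc2cc1)Cc1cc(n2c(SC[C@H]2[C:7]([O-:6])=O)c1N)=O.[CH3:1][Br:8]`

A: Look at the reacting atoms. O6 carries the negative formal charge of a carboxylate group, and its C7 sits on a ring carbon bonded to the ring nitrogen. C1 is a methyl carbon bearing three hydrogens and Br8. As drawn: `c1c(c2ccccc2cc1)Cc1cc(n2c(SC[C@H]2[C:7]([O-:6])=O)c1N)=O.[CH3:1][Br:8]>>C1[C@@H]([C:7](=O)[O:6][CH3:1])n2c(cc(c(c2S1)N)Cc1cccc2c1cccc2)=O.[Br-:8]`

B: Which bonds change between the two sides?

A: O6-C1 forms and C1-Br8 breaks. In the products Br8 stands alone as bromide, and O6 links C7 to C1 in a methyl ester. The drawing shows a substitution of halide by a carboxylate.

B: How high is the saddle point, and is that height one number or several?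

A: Let me fix the setting: gas-phase electronic energy, with barriers counted from the separated molecules, save where noted. OrbMol v2 (a neural network potential) provided the energies and coordinates. The step has a barrier of 3.7 kcal/mol in electronic energy above the separated molecules. The barrier comes from one starting conformer.

B: That is the bare electronic figure. What happens on going to free energy?

A: On the scale of free energy (Grimme's treatment of low modes, 298 K, 1 atm), the barrier counted from the separate molecules stands 12.1 kcal/mol higher than in electronic energy. Next comes a barrier of 15.8 kcal/mol in free energy above the separate molecules.

B: That figure treats low modes after Grimme. What does the treatment do?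

A: Each vibration's entropy lies between that of a harmonic oscillator and that of a free rotor, and the softer the vibration, the closer to the rotor, while zero-point energy and enthalpy stay harmonic.

B: Is there a second place from which to count?

A: There is. The same saddle point has a barrier of 14.5 kcal/mol in electronic energy above the complex of both partners. The electronic barrier is 10.8 kcal/mol higher from the complex of the two partners than from the isolated molecules.

B: And the same question for the other kind of energy?

A: There this step has a barrier of 15.6 kcal/mol in free energy above the two partners' complex. The potential stands in for ωB97M-V with def2-TZVPD.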